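I start with what the forecaster could see. It saw the structures, the bonds that change and what was asked. It saw no number from the calculation. I will read the same drawing and keep to it for now.

The reaction as drawn is `CC(=O)/[CH:8]=[N+:1](\C)[CH2-:5].C/[CH:3]=[CH:9]\[N+](=O)[O-]>>CC(=O)[C@@H:8]1[N:1](C)[CH2:5][C@@H:9]([N+](=O)[O-])[C@H:3]1C`. The step drawn here, read from left to right, is a 1,3-dipolar cycloaddition of an azomethine ylide to an alkene. Partner A is `[CH2-:5]/[N+:1](C)=[CH:8]/C(C)=O`, which bears N1, C5 and C8, and partner B is `C/[CH:3]=[CH:9]\[N+](=O)[O-]`, which bears C3 and C9.

I go through the atoms one at a time. N1 carries a methyl group and a formal plus charge. C5 is a bare methylene end with a formal minus charge. C8 is double-bonded to N1 and carries the acetyl group. In partner B, C3 and C9 share the double bond. C3 carries a methyl group and C9 carries the nitro group. Two bonds must form: C8-C3 and C5-C9. The product holds a five-membered ring. Its ring atoms are N1, C5, C9, C3 and C8. That settles the drawing, and I move on to the forecast.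

Here is how the forecaster reasoned. To the forecaster, C5 was the more nucleophilic end of partner A. It reasoned that the acetyl group would make C8 the less reactive end. The forecaster expected C5-C9 to be somewhat more advanced than C8-C3. It therefore guessed that C5-C9 would be the shorter of the two forming bonds at the saddle point. The forecaster judged that the transition state should be early, with both forming bonds still long. For the barrier, the forecaster reasoned that the electronic part would be low, and that the loss of freedom in bringing two molecules together would add to the free energy. It expected the mismatched pairing of C5 with C9 to add to the barrier as well.

That is everything the forecast had to offer. Now I open the calculation. The level is ωB97M-V/def2-TZVP//B3LYP-D3(BJ)/def2-SVP in the gas phase, the energies are given in free energy (harmonic, 1 atm) and a barrier is counted from the separated molecules, unless something else is named.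

How high is the climb? The calculation gives a barrier of 12.6 kcal/mol in free energy (harmonic, 1 atm) above the separated molecules at ωB97M-V/def2-TZVP//B3LYP-D3(BJ)/def2-SVP in the gas phase. The blind forecast of 23.0 kcal/mol for the barrier in free energy (harmonic, 1 atm) above the separated molecules at ωB97M-V/def2-TZVP//B3LYP-D3(BJ)/def2-SVP in the gas phase lies 10.4 kcal/mol over the calculated value.

I want the whole step next, from one side of the arrow to the other. Here I have a reaction energy that comes to -44.9 kcal/mol in free energy (harmonic, 1 atm) between the separate, relaxed molecules of the two sides at ωB97M-V/def2-TZVP//B3LYP-D3(BJ)/def2-SVP in the gas phase.

Now I look at the saddle point itself, one forming bond at a time. The optimised structure has C8-C3 at 2.31 Å at the transition state. The forecast of 2.40 Å for C8-C3 is 0.09 Å longer than the calculated value and counts as a hit.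

I take the second forming bond the same way. Here the structure shows C5-C9 at 2.39 Å. The forecast of 2.25 Å for C5-C9 is 0.14 Å shorter than the calculated value and counts as a hit.

I set the two side by side: C8-C3 at the transition state, 2.31 Å, is shorter than C5-C9, 2.39 Å. The blind forecast that C5-C9 would be the shorter, more advanced bond does not hold. Once the ring has closed, I have C8-C3 at 1.54 Å at the product end of the path and C5-C9 at 1.56 Å.

Next I want the frontier orbitals of the two partners. The gap from the HOMO of partner B to the LUMO of partner A at B3LYP-D3(BJ)/def2-SVP, 6.5 eV, is larger than the gap from the HOMO of partner A to the LUMO of partner B at B3LYP-D3(BJ)/def2-SVP, 2.7 eV.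

Then I ask what moves between the partners, and for that I need my terms fixed. By bond order is meant the Wiberg bond order in the IAO basis, by charge the IAO charge, at B3LYP-D3(BJ)/def2-SVP. Partner A has given up 0.21 e of charge at the transition state, and partner B has taken up 0.21 e of charge at the transition state. As for the course of the path, along the path the bonds change in one stage.

How far have the bonds come at the saddle point? I read a bond order of 0.32 for C8-C3 at the transition state and a bond order of 0.25 for C5-C9. For two of the bonds of the drawing that carry over, I find a bond order of 1.48 for C3-C9 and a bond order of 1.44 for C5-N1. C8-C3 has covered 29% of the way to its product bond order, and C5-C9 has covered 23% of the way to its product bond order. On average the two forming bonds stand at 26% of their change in bond order. The two forming bonds show a synchronicity of 0.88 at the transition state.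

The blind forecast that the transition state would be early holds: the saddle point is early.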